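`N[C:2](C/[N:4]=[CH:9]\O)=[O:3]`

Two bonds have to be made in this step, C2-N4 and C9-O3, and none has to be broken outright. In the reactant `N[C:2](C/[N:4]=[CH:9]\O)=[O:3]` the amide carbon C2 carries its carbonyl oxygen O3, and a methylene group links C2 to the imine nitrogen N4, which is doubly bonded to the hydroxyl-bearing carbon C9. In the product `N[C:2]12C[N:4]1[CH:9](O)[O:3]2` the bond C2-N4 closes a three-membered ring through that methylene carbon, and C9-O3 closes a second ring that shares the C2-N4 edge. C2-O3 drops to a single bond, and C9-N4 drops to a single bond as well. The whole change reads `N[C:2](C/[N:4]=[CH:9]\O)=[O:3]>>N[C:2]12C[N:4]1[CH:9](O)[O:3]2`. At the saddle point the reacting atoms C2, O3, C9 and N4 form a ring of four atoms.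

The saddle point and the minima on both sides of it were optimised at B3LYP-D3(BJ)/def2-SVP in the gas phase; the other two levels are single points on those geometries. What this case can show is limited to three levels and one saddle point. How high is the barrier to joining two double bonds across a four-atom ring? How much does that number move when the level is changed while the geometries are kept?

As to the convention, barriers are counted from the minimum at the reactant end of the path; unless something else is named they are given in electronic energy, in the gas phase, at B3LYP-D3(BJ)/def2-SVP.

The shifts are taken up ahead of the absolute values. For the level that keeps the basis set of the optimisation, the calculation gives the following: set against B3LYP-D3(BJ)/def2-SVP, B3LYP/def2-SVP//B3LYP-D3(BJ)/def2-SVP moves the barrier, counted from the minimum at the reactant end of the path, by 0.6 kcal/mol, which counts as about the same, both in electronic energy in the gas phase. For the remaining level, set against B3LYP-D3(BJ)/def2-SVP, M06-2X/def2-TZVP//B3LYP-D3(BJ)/def2-SVP lowers the barrier, counted from the minimum at the reactant end of the path, by 5.8 kcal/mol, both in electronic energy in the gas phase.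

As for the barriers themselves, in the same order of levels, the barrier in electronic energy above the minimum at the reactant end of the path in the gas phase, always with the saddle point and the minima on both sides as optimised at B3LYP-D3(BJ)/def2-SVP, comes to 67.8 kcal/mol at B3LYP-D3(BJ)/def2-SVP, 67.3 kcal/mol at B3LYP/def2-SVP and 62.0 kcal/mol at M06-2X/def2-TZVP.

The reaction energies form a separate question: where does the bicyclic product lie relative to the open reactant? At the geometry's own level the calculation gives a reaction energy of 61.6 kcal/mol in electronic energy between the minima at the two ends of the path at B3LYP-D3(BJ)/def2-SVP in the gas phase. The next level gives a reaction energy of 61.1 kcal/mol in electronic energy between the minima at the two ends of the path at B3LYP/def2-SVP//B3LYP-D3(BJ)/def2-SVP in the gas phase. The third gives a reaction energy of 51.8 kcal/mol in electronic energy between the minima at the two ends of the path at M06-2X/def2-TZVP//B3LYP-D3(BJ)/def2-SVP in the gas phase.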